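I start with what is drawn. The diene is `CO[C:9]1=[CH:4][CH:2]=[CH:6]C1`, a five-membered ring. Its terminus C9 carries a methoxy group. The other terminus, C6, sits next to the ring methylene. The partner is `[O:1]=[CH:3]C(F)(F)F`, an aldehyde. Its carbonyl carbon C3 bears a trifluoromethyl group. O1 is the carbonyl oxygen.

Which bonds must change? C9-C3 forms. C6-O1 forms. C4-C2 rises to a double bond. C9-C4 drops to a single bond. C2-C6 drops to a single bond. C3-O1 drops to a single bond. The reacting atoms close a ring of six atoms, in the exo shape. The product is the bridged ether `CO[C@]12C=C[C@H](C1)O[C@@H]2C(F)(F)F`.

Now the expectation from the structures alone. The forecaster reasoned that the methoxy group feeds electron density into the diene, but mistook C9 for its nucleophilic end, which is in fact the far terminus, C6. It reasoned that the trifluoromethyl group pulls density out of the carbonyl, so that C3 should be a good electrophile. The forecaster thought that the ring keeps the diene in its reactive shape, so that no cost for turning into it would arise. The barrier was therefore expected to lie below that of an all-carbon cycloaddition with a plain partner. For the reaction energy, the forecaster argued that a strong carbonyl pi bond is given up and that the bridged product should carry some extra energy. It expected a release smaller than for an all-carbon case.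

I need a convention before any energy: what follows is electronic energy at ωB97M-V/def2-TZVP on geometries from B3LYP-D3(BJ)/def2-SVP in the gas phase wherever nothing else is named, with each barrier counted from the separated molecules. The saddle point then comes with a barrier of 16.4 kcal/mol in electronic energy above the separated molecules at ωB97M-V/def2-TZVP//B3LYP-D3(BJ)/def2-SVP in the gas phase. On that climb, the blind forecast of 16.0 kcal/mol for the barrier in electronic energy above the separated molecules at ωB97M-V/def2-TZVP//B3LYP-D3(BJ)/def2-SVP in the gas phase lies 0.4 kcal/mol under the calculated value and counts as a hit. The blind forecast of -17.0 kcal/mol for the reaction energy in electronic energy between the separate, relaxed molecules of the two sides at ωB97M-V/def2-TZVP//B3LYP-D3(BJ)/def2-SVP in the gas phase lies 1.5 kcal/mol under the calculated value and counts as a hit.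

Next I change the kind of energy, one at a time. Zero-point energy is the vibrational energy that a molecule keeps even in its lowest state. I add it: going from electronic energy to electronic energy with zero-point energy at B3LYP-D3(BJ)/def2-SVP in the gas phase raises the barrier, counted from the separated molecules, by 2.0 kcal/mol. Enthalpy comes next: going from electronic energy to enthalpy at B3LYP-D3(BJ)/def2-SVP in the gas phase moves the barrier, counted from the separated molecules, by 1.0 kcal/mol, which counts as about the same. Then free energy, where going from electronic energy to free energy (harmonic, 1 atm) at B3LYP-D3(BJ)/def2-SVP in the gas phase raises the barrier, counted from the separated molecules, by 16.2 kcal/mol. I treat the low modes differently, and going from electronic energy to free energy (low modes after Grimme, 1 atm) at B3LYP-D3(BJ)/def2-SVP in the gas phase raises the barrier, counted from the separated molecules, by 16.3 kcal/mol. I end on the other standard state, where the same saddle point has a barrier of 30.7 kcal/mol in free energy (harmonic, 1 M) above the separated molecules at ωB97M-V/def2-TZVP//B3LYP-D3(BJ)/def2-SVP in the gas phase.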